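The question is which bonds change in the step `C[CH:5]=[CH2:6].C=C(C)[CH:4](C)[CH3:1]>>C[CH2:5][CH3:6].C=C(C)[C:4](C)=[CH2:1]` and how high its barrier is. What is called its class here: steps of two public data sets, computed anew, whose bonds form, break and change in order between the same elements and in the same pattern as this one's.

C5-H4 and C6-H1 have to be made, and C4-H4 and C1-H1 have to be broken. Two bonds form and two break, and all four are bonds between carbon and hydrogen. The first reactant is propene, `[CH2:6]=[CH:5]C`. C5 and C6 are the two carbons of its double bond: C5 carries the methyl group and one hydrogen, and C6 is the methylene end with two hydrogens. The second reactant, `C=C(C)[CH:4](C)[CH3:1]`, is a branched alkene with six carbons. C4 carries four groups: H4, the methyl carbon C1, a second methyl group, and an alkenyl carbon that bears a methyl group and a methylene end. H1 is one of the three hydrogens on C1.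

Each reactant supplies two carbons and one of them a pair of hydrogens. H4 leaves C4 for C5, and H1 leaves C1 for C6. C4-C1 rises to a double bond, and C5-C6 drops to a single bond. At the saddle point the reacting atoms C4, H4, C5, C6, H1 and C1 form a ring of six atoms. The methyl group on C5, the second methyl group on C4 and the alkenyl carbon on C4 all stay where they are drawn.

In propane, `C[CH2:5][CH3:6]`, C5 now bears the former H4 and C6 bears the former H1. The other product, `C=C(C)[C:4](=[CH2:1])C`, is a diene: C4 now bears a double bond to the methylene end C1, and the single bond from C4 to the alkenyl carbon joins the two double bonds.

On geometries from B3LYP-D3(BJ)/def2-SVP throughout: electronic energies in the gas phase, with barriers from the separated molecules. From M06-2X/def2-TZVP to ωB97M-V/def2-TZVP this step's barrier goes from 47.6 kcal/mol to 48.8 kcal/mol: by +1.2 kcal/mol. For that change the class's median is +0.4 kcal/mol over 71 steps computed alike; eight of ten lie between -0.2 kcal/mol and +1.1 kcal/mol; this step lies over the upper end of that span. A small median move, +0.4 kcal/mol: what counts on a next step of this class computed alike is the allowance, 0.7 kcal/mol around the barrier at M06-2X/def2-TZVP with the median added: it held in eight of ten or more of these steps. For this step the sum is 48.0 kcal/mol and the barrier at ωB97M-V/def2-TZVP 48.8 kcal/mol: 0.8 kcal/mol apart, outside the allowance; without the median added the miss is 1.2 kcal/mol; this step is itself among the 71 steps counted.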